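I start at the reactant end, with the two partners as drawn. The reaction is `c1ccc([C:3]#[N+:9][S-:1])cc1.CCOC[C:2]#[CH:5]>>CCOC[c:2]1[s:1][n:9][c:3](-c2ccccc2)[cH:5]1`. The step drawn here, read from left to right, is a 1,3-dipolar cycloaddition of a nitrile sulfide to an alkyne. I take the left side apart. `[S-:1][N+:9]#[C:3]c1ccccc1` has a phenyl ring on C3. C3 is triply bonded to N9. N9 carries the positive formal charge and is bonded to S1. S1 carries the negative formal charge. That gives me a chain of three atoms: C3, N9, S1.

Now the partner. `[CH:5]#[C:2]COCC` is a terminal alkyne. C2 carries the ethoxymethyl group. C5 carries the hydrogen. The triple bond joins C2 and C5.

Now the right side. `CCOC[c:2]1[cH:5][c:3](-c2ccccc2)[n:9][s:1]1` holds a five-membered ring with one sulfur, one nitrogen and three carbons. I go round it and read S1, N9, C3, C5, C2, and back to S1. The phenyl ring stands on C3, the ethoxymethyl group on C2, the hydrogen on C5.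

I can name the new bonds from that. C3-C5 forms, joining the carbon with the phenyl ring to the carbon with the hydrogen. S1-C2 forms, joining the sulfur to the carbon with the ethoxymethyl group. C3-N9 is drawn triple on the left and stands in the ring on the right. C5-C2 is drawn triple on the left and stands in the ring on the right too.

Two things are open to me: the place of the transition state on the path and the height of the climb. I fix my terms now. Energies are given in electronic energy at B3LYP-D3(BJ)/def2-SVP in the gas phase and a barrier is counted from the complex of the two partners, unless something else is named. Charges are IAO charges and bond orders are Wiberg bond orders in the IAO basis.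

Now I walk the path. The path runs in one stage. Where does the transition state lie? The transition state is reached at 22% of the stretch of the path in which the bonds change. The atoms to watch are C3, C5, S1 and C2: at 22% of the stretch of the path in which the bonds change, the electronic energy at B3LYP-D3(BJ)/def2-SVP in the gas phase is 12.6 kcal/mol above the complex of the two partners, with C3-C5 at 2.27 Å (bond order 0.24), S1-C2 at 2.79 Å (0.20).

How high is the climb? The calculation finds a barrier of 12.6 kcal/mol at B3LYP-D3(BJ)/def2-SVP in the gas phase, in electronic energy, above the complex of the two partners, and beside it stands a barrier of 14.9 kcal/mol at ωB97M-V/def2-TZVP//B3LYP-D3(BJ)/def2-SVP in the gas phase, in electronic energy, above the complex of the two partners.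

Is the transition state early or late? Early or late is judged here by the bond orders: on average the two forming bonds have come 18% of their way at the transition state (early under 40%, late over 60%), which makes it early; the place on the way, in per cent of the stretch, is a second measure.

I move on and read C3-C5 and S1-C2 at a second point: at 76% of the stretch of the path in which the bonds change, the electronic energy at B3LYP-D3(BJ)/def2-SVP in the gas phase is 37.0 kcal/mol below the complex of the two partners, with C3-C5 at 1.52 Å (bond order 1.08), S1-C2 at 2.18 Å (0.90). From the point at 76% of that stretch the energy has 37.2 kcal/mol yet to fall to the minimum at the product end of the path. The calculation gives a reaction energy of -74.2 kcal/mol at B3LYP-D3(BJ)/def2-SVP in the gas phase, in electronic energy, between the minima at the two ends of the path.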